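What happens in this step, `C(Oc1c(cc(c(-n2c(n(c(n2)C)C(F)F)=O)[c:6]1)F)Cl)[CH:5]=[CH2:9]>>[c:6]12[CH2:9][CH:5]COc2c(cc(F)c1-n1nc(C)n(c1=O)C(F)F)Cl`, and how high is its barrier?

Begin with the bonds. C9-C6 forms, joining the terminal carbon of the allyl group to the aromatic ring. C9-C5, the double bond of that allyl group, falls to a single bond. In the reactant the radical centre is C6, a ring carbon with no substituent of its own; in the product the radical centre is C5. The reaction is a six-membered ring closure by an aryl radical onto an allyl group.

What sits around the reacting atoms? On one side of C6 stands the ring carbon that bears the oxygen, and that oxygen carries a methylene group joined to C5, so the allyl chain is tethered next to the radical centre. On the other side of C6 stands the ring carbon that bears a nitrogen of the five-membered ring, the ring with the carbonyl, methyl and difluoromethyl groups. The fluorine sits on the carbon next to the nitrogen-bearing one, the chlorine on the carbon next to the oxygen-bearing one.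

Now the saddle point. How far apart are C9 and C6 there, and how long is C9-C5? The computation returns C9-C6 of length 2.37 Å in the transition structure and a C9-C5 distance of 1.34 Å in the transition structure. Beside these stand a C9-C5 distance of 1.32 Å at the start of the path and a C9-C5 distance of 1.48 Å at the end of the path. The finished ring has C9-C6 of length 1.51 Å at the path's product end.

How high is the climb, and where does the step finish? For what comes next, values are gas-phase electronic energy, measured from the starting minimum. The source of both energies and geometries is OrbMol v2, a neural network potential. For this step the computation gives a barrier that comes to 4.7 kcal/mol. Next comes a reaction energy that comes to -41.8 kcal/mol between the two end minima. A single starting conformer stands behind the barrier. The potential was fitted to ωB97M-V in def2-TZVPD.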